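Question: which bonds change between the labelled atoms of this step, and what stands at those atoms? In the step as drawn, `CC(C)C/[CH:3]=[CH:4]/[C:5](C)=[N+:9]=[N-:7]>>CC(C)C[C@H:3]1[CH:4]=[C:5](C)[N:9]=[N:7]1`, an isobutyl group and a hydrogen sit on C3, a hydrogen sits on C4, and a methyl group sits on C5. The step drawn here, read from left to right, is a 1,5-electrocyclisation of a vinyldiazo compound to a 3H-pyrazole.

On the left stands an open chain. C3 and C4 share a double bond, drawn trans, and C4 is joined to C5. C5 is double-bonded to N9, and N9 is double-bonded to the end atom N7. N9 bears a formal positive charge and N7 a formal negative charge. On the right stands a five-membered ring made up of C3, C4, C5, N9 and N7, and no atom of it bears a formal charge.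

The one new bond is C3-N7, which closes the ring. No bond between labelled atoms is lost. C3-C4 drops to a single bond, C4-C5 rises to a double bond, and C5-N9 drops to a single bond. On the product side C3 carries four different partners, namely the isobutyl group, a hydrogen, C4 and N7, and it is drawn as a stereocentre with one defined configuration.

The two levels differ in how the energy is computed, not in the structures: the geometries are those of B3LYP-D3(BJ)/def2-SVP; the comparison is of electronic energies in the gas phase; reaction energies are differences between the reactant and the product, each at its lowest located minimum. This step's reaction energy is -7.2 kcal/mol at B3LYP-D3(BJ)/def2-SVP and -15.7 kcal/mol at ωB97M-V/def2-TZVP: the reaction energy shifts by -8.5 kcal/mol. Within the class, over 99 counted steps, the median shift is -6.7 kcal/mol and eight of ten fall between -8.0 kcal/mol and -5.7 kcal/mol; this step is among those counted and lies under that span. For a further step of this class, the reaction energy at ωB97M-V/def2-TZVP is estimated as the one at B3LYP-D3(BJ)/def2-SVP less 6.7 kcal/mol, allowing 1.3 kcal/mol, as far as that span reaches from the median; it is the shift's spread that the margin measures: how near either level comes to the true value is another matter. For this step the rule yields -7.2 kcal/mol less 6.7 kcal/mol, that is -13.9 kcal/mol; at ωB97M-V/def2-TZVP the calculation gives -15.7 kcal/mol, a gap of 1.8 kcal/mol, outside the margin; the rule aside, 8.5 kcal/mol separates the value at B3LYP-D3(BJ)/def2-SVP from the value at ωB97M-V/def2-TZVP.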